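`c1ccc([N-:3][N+:7]#[CH:6])cc1.C[C:5]#[C:1]c1ccco1>>C[c:5]1[n:3](-c2ccccc2)[n:7][cH:6][c:1]1-c1ccco1`

`Cl[C:6]#[N+:7][N-:3]c1ccccc1.C[C:5]#[C:1]c1ccco1>>C[c:5]1[n:3](-c2ccccc2)[n:7][c:6](Cl)[c:1]1-c1ccco1`

The pair shown is made of two reactions of a single class: from left to right as drawn, a 1,3-dipolar cycloaddition of a nitrile imine to an alkyne each time.

Same in both members: the alkyne partner, whose triple bond C1-C5 carries a methyl group on C5 and a furan ring on C1, and the phenyl ring on N3 of the nitrile imine. Left-hand side, each time: two separate molecules, that alkyne and the nitrile imine, an open chain C6, N7, N3 with a triple bond C6-N7, a formal plus charge on N7 and a formal minus charge on N3. Right-hand side, each time: one neutral molecule with a new five-membered ring made of C1, C5, N3, N7 and C6, and methyl, furan and phenyl all attached to that ring.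

Two bonds form, the same two in both members: C6-C1 and N3-C5. What is gone on the right-hand side: the triple bonds C1-C5 and C6-N7, and the two formal charges.

The one group that changes sits on C6: hydrogen in the hydrogen member, chlorine in the chloro member. On the left-hand side it is attached to the end carbon of the nitrile imine, the carbon triply bonded to N7. On the right-hand side it is attached to the ring carbon between N7 and C1. On both sides, then, it stands directly on an atom whose bonds change: C6, one end of the new bond C6-C1.

A difference of 1.0 kcal/mol or less is too close to call; above that, the lower reaction energy is the more negative or less positive one; either member's reaction energy is a difference between the separate, relaxed molecules of the two sides: right-hand side less left-hand side; the same structures, those optimised in the gas phase, are used in both media; the reaction energies compared are electronic ones, from the single level B3LYP-D3(BJ)/def2-SVP.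

In the gas phase, -105.5 kcal/mol is computed as the reaction energy of the hydrogen member, -111.6 kcal/mol as that of the chloro member: the chloro member is lower in reaction energy by 6.1 kcal/mol.

In a conductor-like polarizable continuum model of toluene the reaction energy of the hydrogen member is -104.4 kcal/mol and that of the chloro member -110.9 kcal/mol: a difference of 6.5 kcal/mol, and the chloro member lies lower.

Run the chloro member's reaction forwards and the hydrogen member's backwards, on paper: the energy of that exchange is the chloro member's reaction energy less the hydrogen member's.

Putting the conductor-like model of toluene in place of the gas phase shifts the hydrogen member's reaction energy by +1.1 kcal/mol and the chloro member's by +0.7 kcal/mol: the difference goes from -6.1 kcal/mol to -6.5 kcal/mol, a change of 0.4 kcal/mol.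

Within the class (114 counted pairs from 136 reactions), signs aside, the median is 0.8 kcal/mol for a reaction energy's shift and 0.3 kcal/mol for a difference's change, and 0.7 kcal/mol bounds the change in eight pairs out of ten; for the 87 pairs that can be ranked in the gas phase, the ranking in the conductor-like model of toluene is the same in 83, reversed in none and too close to call in 4; this pair was itself counted.

Looking ahead to the next pair of this class, no correction is applied: the difference in the gas phase is taken over in the conductor-like model of toluene, and eight times out of ten that misses by 0.7 kcal/mol or less; in 83 of the 87 ranked pairs the lower member stays the same; for a single reaction energy the median shift is 0.8 kcal/mol, two times the difference's 0.3 kcal/mol or more; the accuracy of the continuum model is not what these counts test.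

For this pair the rule is off by 0.4 kcal/mol, a miss within the 0.7 kcal/mol that covers eight pairs in ten; and the chloro member keeps the lower reaction energy from the gas phase to the conductor-like model of toluene.

How often such an estimate holds was counted on some computed cases of the class; for further cases it may hold less often.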